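In the step `Fc1c(F)c(F)c([N:7]=[N+:9]=[N-:8])c(F)c1F.C[C:2](C)=[CH:1][N+](=O)[O-]>>C[C:2]1(C)[N:7](c2c(F)c(F)c(F)c(F)c2F)[N:9]=[N:8][C@H:1]1[N+](=O)[O-]`, two bonds have to be made, N7-C2 and N8-C1, and no bond is drawn as breaking outright. N7-N9 and C2-C1 are each drawn double on the left and single on the right, so each drops to a single bond. N9 stands between N7 and N8 on both sides of the arrow. N7 is the azide nitrogen that bears the pentafluorophenyl ring, and N8 is the terminal nitrogen of the azide. C2 is the alkene carbon with the two methyl groups, and C1 is the alkene carbon with the hydrogen and the nitro group. The drawn connection therefore puts the nitrogen bearing the ring on the dimethyl carbon, and the terminal nitrogen on the carbon with the nitro group. In the drawn product the atoms C2, N7, N9, N8 and C1 make up a five-membered ring, N9 and N8 are joined by a double bond, and C1 is the one stereocentre drawn.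

The step drawn here, read from left to right, is a 1,3-dipolar cycloaddition of an azide to an alkene.

Four matters are open in this case: where on the path the transition state lies, how high the barrier stands, how far the two forming bonds have come at the transition state, and in what order they change. The terms of the discussion are fixed first. In what follows, unless the sentence names something else, read every energy as electronic energy at B3LYP-D3(BJ)/def2-SVP in the gas phase and every barrier as measured from the complex of the two partners. Likewise, the charges are IAO charges and the bond orders are of Wiberg's kind, in the IAO basis.

Following the path from the reactant end, where does the transition state lie? The transition state comes at 44% of the stretch of the path in which the bonds change. How high does it stand? The climb to it is a barrier that comes to 20.9 kcal/mol above the complex of the two partners, in electronic energy at B3LYP-D3(BJ)/def2-SVP in the gas phase. Beside it, the calculation places a barrier that comes to 23.6 kcal/mol above the complex of the two partners, in electronic energy at ωB97M-V/def2-TZVP//B3LYP-D3(BJ)/def2-SVP in the gas phase. How far have the two forming bonds come at that saddle point? At the transition state the two forming bonds stand, on average, at 36% of their change in bond order; under 40% counts as early and over 60% as late, so it is early; the per cent of the stretch measures something else, the place on the way.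

The atoms to look at next are N7 with C2 and N8 with C1. For these four atoms, the point at 50% of the stretch of the path in which the bonds change has an electronic energy at B3LYP-D3(BJ)/def2-SVP in the gas phase of 20.5 kcal/mol above the complex of the two partners, with 2.07 Å for N7-C2 (bond order 0.40), 2.03 Å for N8-C1 (0.46). Do N7-C2 and N8-C1 change together or one after the other? Along the path N8-C1 and N7-C2 change together. In figures, N8-C1 has made half of its change by 53% of the stretch of the path in which the bonds change, and N7-C2 has made half of its change by 56% of that stretch.

The bonds to look at here are N7-C2 and N8-C1. The point at 96% of the stretch of the path in which the bonds change has an electronic energy at B3LYP-D3(BJ)/def2-SVP in the gas phase of 4.5 kcal/mol below the complex of the two partners, with 1.64 Å for N7-C2 (bond order 0.83), 1.54 Å for N8-C1 (0.95). From the point at 96% of that stretch the energy has 9.8 kcal/mol yet to fall to the minimum at the product end of the path. The path as a whole has a -14.3 kcal/mol reaction energy between the minima at the two ends of the path, in electronic energy at B3LYP-D3(BJ)/def2-SVP in the gas phase.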